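As drawn, the reactant `C/[C:3]([O:4][CH:6]=O)=[CH:7]\N` is an enol formate. C3 carries a methyl group, the ester oxygen O4 and a double bond to C7, and C7 bears an amino group and a hydrogen. O4 is joined in turn to the formyl carbon C6, which keeps its own carbonyl oxygen throughout. The product `C[C:3](=[O:4])[CH:7](N)[CH:6]=O` has the same atoms in another arrangement: C3 is now a ketone carbon with O4 as its carbonyl oxygen, and C7 has become a saturated carbon that holds the amino group, the acetyl group and the formyl group.

Reading one structure against the other gives the bonds that must change. The formyl group moves from oxygen to carbon: C6-O4 breaks and C6-C7 forms. In the same step C3-O4 rises to a double bond and C3-C7 drops to a single bond. The atoms involved are C3, O4, C6 and C7, and at the saddle point these reacting atoms form a ring of four atoms. Nothing else in the molecule changes its connections; the methyl group, the amino group and the formyl oxygen are carried along.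

The saddle point and the minima on both sides of it were optimised at B3LYP-D3(BJ)/def2-SVP in the gas phase, and every other level discussed below is a single point on those geometries. Two questions are open. How high is the barrier for this formyl shift at the level of the geometries? And how does the number differ when other levels are applied to this one case?

A convention is needed for what comes next: energies are given in electronic energy at B3LYP-D3(BJ)/def2-SVP in the gas phase, unless something else is named, and a barrier is counted from the minimum at the reactant end of the path. For the shift of the formyl group the calculation finds a barrier in electronic energy above the minimum at the reactant end of the path at B3LYP-D3(BJ)/def2-SVP in the gas phase that comes to 50.9 kcal/mol. The two ends of the path are separated by a -0.6 kcal/mol reaction energy in electronic energy between the minima at the two ends of the path at B3LYP-D3(BJ)/def2-SVP in the gas phase.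

The nearest relative by name is the same level with its dispersion term left out. Here the step has a barrier in electronic energy above the minimum at the reactant end of the path at B3LYP/def2-SVP//B3LYP-D3(BJ)/def2-SVP in the gas phase that comes to 51.4 kcal/mol, and at B3LYP-D3(BJ)/def2-SVP, in electronic energy, the D3(BJ) dispersion term moves the barrier, counted from the minimum at the reactant end of the path, by 0.5 kcal/mol, which counts as about the same. The accompanying value for the two minima is a 0.1 kcal/mol reaction energy in electronic energy between the minima at the two ends of the path at B3LYP/def2-SVP//B3LYP-D3(BJ)/def2-SVP in the gas phase.

Next come the two levels with the other basis set. The single points of the former yield a barrier in electronic energy above the minimum at the reactant end of the path at M06-2X/def2-TZVP//B3LYP-D3(BJ)/def2-SVP in the gas phase that comes to 54.0 kcal/mol, beside a -0.6 kcal/mol reaction energy in electronic energy between the minima at the two ends of the path at M06-2X/def2-TZVP//B3LYP-D3(BJ)/def2-SVP in the gas phase. Against the level of the geometries, going from B3LYP-D3(BJ)/def2-SVP to M06-2X/def2-TZVP//B3LYP-D3(BJ)/def2-SVP, in electronic energy in the gas phase, raises the barrier, counted from the minimum at the reactant end of the path, by 3.1 kcal/mol.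

What remains shown for this saddle point is the last level, with a barrier in electronic energy above the minimum at the reactant end of the path at ωB97M-V/def2-TZVP//B3LYP-D3(BJ)/def2-SVP in the gas phase that comes to 51.1 kcal/mol and a -2.9 kcal/mol reaction energy in electronic energy between the minima at the two ends of the path at ωB97M-V/def2-TZVP//B3LYP-D3(BJ)/def2-SVP in the gas phase. As for the barrier, going from B3LYP-D3(BJ)/def2-SVP to ωB97M-V/def2-TZVP//B3LYP-D3(BJ)/def2-SVP, in electronic energy in the gas phase, moves the barrier, counted from the minimum at the reactant end of the path, by 0.2 kcal/mol, which counts as about the same.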